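`c1(Cl)cc(Cl)c(cc1)Sc1ccc[cH:5][c:3]1[NH:4][C:7]([CH2:2]CN1CCCC1)=[O:1]`

Put your finger on C7-N4, the bond that turns here. It joins the carbonyl carbon C7 to N4, which carries H4 and the aromatic carbon C3. Here is the whole molecule: `c1(Cl)cc(Cl)c(cc1)Sc1ccc[cH:5][c:3]1[NH:4][C:7]([CH2:2]CN1CCCC1)=[O:1]`. Follow the chain from C7 and you pass the methylene C2 and a second methylene before you reach the nitrogen of a pyrrolidine ring. On the other side, the ring carbon beside C3 holds a sulfur that bridges to a dichlorinated benzene ring. What happens here is a turn around the carbon-nitrogen bond in an N-aryl amide. What differs between the two ends of the step? In the starting form C3 stands on the side of O1, and in the final form H4 does. Structures and energies are those of OrbMol v2, which is a neural network potential.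

Here is a blind forecast; the forecaster had the structures, the kind of step and a remark on the starting form, and no number. The forecaster read the start as the usual anilide and saw that the end placed the ortho-substituted aryl group next to the chain, a less favoured arrangement. H4 seemed able to reach the basic pyrrolidine nitrogen, and perhaps the neighbouring sulfur too, which promised an unusually well stabilised start. The forecaster reasoned that turning about C7-N4 would break the contact with the amine nitrogen, added that cost to the normal penalty for the end form, and allowed that the aryl ring could twist to relieve crowding. The barrier was taken to come mainly from losing the overlap between the nitrogen lone pair and the carbonyl. The aryl group seemed to trim that cost, as it already competed for the lone pair, while the lost hydrogen bond seemed to restore it. At the transition state the forecaster pictured N4 turning pyramidal and C7-N4 giving up its double-bond character.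

Now for the calculation. Gas-phase electronic energy is meant, measured from the starting form. The start faces a climb of 14.8 kcal/mol to the saddle point. One starting conformer stands behind the barrier. For the barrier the guess stood at 18.0 kcal/mol, 3.2 kcal/mol too high. And the end? The end lies 4.2 kcal/mol above the start, and the final form faces 10.6 kcal/mol for the reverse step. On end minus start the forecaster gave 5.0 kcal/mol, which is 0.8 kcal/mol too high. OrbMol v2 was fitted to ωB97M-V in def2-TZVPD.

How does the turning go? The dihedral angle O1-C7-N4-H4 is about 170° in the starting form, 69° at the top of the barrier and about 10° in the final form. The torsion O1-C7-N4-C3 is about 10° in the starting form, -65° at the top of the barrier and about -165° in the final form. At the top of the barrier both groups on N4 lean toward O1, one on each face of the carbonyl plane. What becomes of the axis? C7-N4 stands at 1.45 Å at the top of the barrier, against 1.37 Å in the starting form and 1.38 Å in the final form. On the axis at the transition state the forecaster named 1.43 Å, which is 0.02 Å too short. And the nitrogen? The angle sum at N4 moves from 357° through about 345° at the top of the barrier to 360°. What of the carbonyl carbon's other bonds? C7-O1 stands at 1.20 Å at the top of the barrier, against 1.21 Å in the starting form and 1.21 Å in the final form, and C7-C2 passes from 1.51 Å through 1.51 Å at the top of the barrier to 1.52 Å. Does the aryl ring stay put? The group joined through N4-C3 turns as well. At the top of the barrier the tilt about N4-C3, counted from flat, comes to about 30°; it is about 45° in the starting form and about 45° in the final form. Just one of the two paths over the top was computed.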